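`CC(C)[S@@:3](=O)[O:9][CH2:2][CH:8]=[C:6](C)C`

Bonds to make and break: C6-S3 is the one to make and C2-O9 the one to break, in `CC(C)[S@@:3](=O)[O:9][CH2:2][CH:8]=[C:6](C)C>>CC(C)[S:3](=O)([C:6](C)(C)[CH:8]=[CH2:2])=[O:9]`.

The step drawn here, read from left to right, is a [2,3] rearrangement of an allyl sulfinate to an allyl sulfone.

Left side: `C[C:6](C)=[CH:8][CH2:2][O:9][S@:3](=O)C(C)C`, the sulfinate. Sulfur S3 carries an isopropyl group, one oxygen drawn double and O9 drawn single, and it is a stereocentre as drawn. O9 links S3 to C2, a methylene carbon. C2 is bonded to C8, which has one hydrogen, and C8 is double-bonded to C6, which bears two methyl groups.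

Right side: `[CH2:2]=[CH:8][C:6](C)(C)[S:3](=O)(=[O:9])C(C)C`, the sulfone. Here S3 is bonded to the isopropyl group, to C6 and to two oxygens drawn double, O9 being one of them, and it has no stereo mark. C6 is bonded to S3, C8 and two methyl groups, and C2 is a methylene end on C8.

Three further bonds change in the drawing: O9-S3 rises to a double bond, C6-C8 drops to a single bond, and C8-C2 rises to a double bond. At the transition state, S3, O9, C2, C8 and C6 form a ring of five atoms.

One set of geometries, optimised at B3LYP-D3(BJ)/def2-SVP, serves both levels; a reaction energy is the difference between the reactant and the product, each at its lowest located minimum; the energies are electronic, in the gas phase. From M06-2X/def2-TZVP to ωB97M-V/def2-TZVP this step's reaction energy goes from -6.9 kcal/mol to -8.7 kcal/mol; the shift is -1.8 kcal/mol. Among the 98 steps counted for this class, the median shift is -2.1 kcal/mol, with eight of ten between -2.4 kcal/mol and -1.8 kcal/mol; among those counted, this step lies at the upper end of that span. With a further step of this class in hand, take 2.1 kcal/mol off its reaction energy at M06-2X/def2-TZVP to estimate the one at ωB97M-V/def2-TZVP; 0.3 kcal/mol is the margin, as far as that span reaches from the median; it is the shift's spread that the margin measures: how near either level comes to the true value is another matter. Applied to this step, the rule turns -6.9 kcal/mol into -9.0 kcal/mol (less 2.1 kcal/mol); the value computed at ωB97M-V/def2-TZVP is -8.7 kcal/mol; the difference, 0.3 kcal/mol, is inside the margin; the rule aside, 1.8 kcal/mol separates the value at M06-2X/def2-TZVP from the value at ωB97M-V/def2-TZVP.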